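Start with the groups at the reacting atoms, here in the reaction as drawn: `COC[C:3](COC)=[S+:5][O-:7].FC(F)(F)[C:8]#[C:6]C(F)(F)F>>COC[C:3]1(COC)[S:5][O:7][C:6](C(F)(F)F)=[C:8]1C(F)(F)F`. As drawn, from left to right, this step is a 1,3-dipolar cycloaddition of a sulfine (a thiocarbonyl oxide) to an alkyne. What do you find at C3 in the sulfine, `COC[C:3](COC)=[S+:5][O-:7]`? You find two methoxymethyl groups, each joined to it through its methylene carbon, and a double bond to S5. S5 bears a formal positive charge, and O7, bonded to S5 alone, bears a formal negative charge. And the alkyne, `FC(F)(F)[C:8]#[C:6]C(F)(F)F`? C8 and C6 are joined by a triple bond, and each of them bears one trifluoromethyl group; you will find no hydrogen anywhere in this molecule. Now turn to the right-hand side, `COC[C:3]1(COC)[S:5][O:7][C:6](C(F)(F)F)=[C:8]1C(F)(F)F`. You have one neutral molecule there, with a ring of five atoms: C3, S5, O7, C6 and C8. Which bonds are new? Two bonds form: C3-C8 joins the sulfine carbon to one alkyne carbon, and O7-C6 joins the sulfine oxygen to the other. Which bonds are gone? As drawn, no bond breaks outright. C3-S5 drops to a single bond, and C8-C6, triple on the left, is a double bond on the right. The formal charges on S5 and O7 have disappeared from the drawing as well. And what does C3 look like now? It has four single bonds: to S5, to C8 and to the two methylene carbons.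

A reaction energy is the difference between the separate, relaxed molecules of the two sides; only the level of the energy changes: the geometries are those of B3LYP-D3(BJ)/def2-SVP; the energies are electronic, in the gas phase. From B3LYP-D3(BJ)/def2-SVP to ωB97M-V/def2-TZVP this step's reaction energy goes from -72.9 kcal/mol to -60.9 kcal/mol, a shift of +12.0 kcal/mol. Among the 679 steps counted for this class, the median shift is +11.6 kcal/mol, with eight of ten between +9.0 kcal/mol and +13.7 kcal/mol; this step, one of those counted, lies inside that span. For a further step of this class, its reaction energy at B3LYP-D3(BJ)/def2-SVP plus 11.6 kcal/mol stands for the one at ωB97M-V/def2-TZVP; the margin is 2.6 kcal/mol (how far the span above reaches from its median); the margin is on the shift between the two levels alone, not on how accurate either level is. For this step the rule yields -72.9 kcal/mol plus 11.6 kcal/mol, that is -61.3 kcal/mol; the value computed at ωB97M-V/def2-TZVP is -60.9 kcal/mol, a gap of 0.4 kcal/mol, inside the margin.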